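Student: Which bonds change in `O=Cc1cccc([C:7]#[N+:9][S-:1])c1.Cl[C:6]#[CH:3]>>O=Cc1cccc(-[c:7]2[n:9][s:1][c:6](Cl)[cH:3]2)c1`, and what can I say about the barrier of this step?

Tutor: Two bonds have to be made, C7-C3 and S1-C6, and the drawing breaks none. As drawn, from left to right, this step is a 1,3-dipolar cycloaddition of a nitrile sulfide to an alkyne. The molecule on the left is a benzene ring with two substituents meta to each other: an aldehyde group and the nitrile sulfide unit. In that unit, C7 stands on the benzene ring and is triply bonded to N9. N9 carries a formal positive charge and is bonded to S1, which carries a formal negative charge. The partner is chloroacetylene, a triple bond C3-C6 with the hydrogen on C3 and the chlorine on C6. In the product, C7-N9 drops to a double bond, C3-C6 drops to a double bond, and N9 and S1 carry no formal charge. The five-membered ring of the product runs S1, N9, C7, C3, C6, with the aldehyde-bearing aryl group on C7, the hydrogen on C3 and the chlorine on C6.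

Every barrier is taken from the separated molecules; the geometries are those optimised in the gas phase, and a solvent model enters by single-point energies on them; all barriers rest on electronic energies from B3LYP-D3(BJ)/def2-SVP. For this step the calculation gives a barrier of 8.3 kcal/mol in the gas phase and of 10.3 kcal/mol in a conductor-like polarizable continuum model of acetonitrile, a shift of +2.0 kcal/mol with the change of medium. Taking the 413 counted steps of the class together, the same change of medium shifts the barrier by +2.5 kcal/mol in the median, and by +1.9 kcal/mol to +3.8 kcal/mol in eight of ten; this step belongs to those counted and lies within that span. As for a further step of this class, the class's rule gives that step's barrier in the conductor-like model of acetonitrile as the one in the gas phase plus 2.5 kcal/mol, in most cases within 1.3 kcal/mol, the span's greatest distance from the median; that margin is on the change of medium alone; the margin of this class is larger than half of its median shift (1.3 kcal/mol against 2.5 kcal/mol): in eight of ten counted steps the barrier shifts the same way, by +1.9 kcal/mol at one end and +3.8 kcal/mol at the other. This step's barrier by the rule is 8.3 kcal/mol plus 2.5 kcal/mol, which is 10.8 kcal/mol; the calculation in the conductor-like model of acetonitrile gives 10.3 kcal/mol, and that leaves 0.5 kcal/mol, inside the margin; with nothing added the gap would be 2.0 kcal/mol.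

How often such an estimate holds was counted on some computed cases of the class; for further cases it may hold less often.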